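The case is an allyl aryl ether, `O=[N+]([O-])[c:8]1[c:9]([O:5][CH2:1][CH:10]=[CH2:11])cc[cH:3][cH:7]1`, that rearranges to a cyclohexadienone, `O=[N+]([O-])[C@:8]1([CH2:11][CH:10]=[CH2:1])[C:9](=[O:5])C=C[CH:3]=[CH:7]1`. As drawn, the ring carbon C9 carries the ether oxygen O5, and its neighbour C8 carries the nitro group. O5 is joined to the methylene carbon C1, which continues through C10 to the terminal methylene carbon C11. On the other side of C8 stand C7 and then C3, each bearing a hydrogen.

The drawn structures fix what has to happen. O5-C1 breaks and C8-C11 forms, so the allyl group is handed from oxygen to the nitro-bearing carbon and arrives turned end for end. C9-O5 rises to a double bond, and C1-C10 rises to a double bond, while C10-C11 drops to a single bond. In the product C8 bears four substituents: the nitro group, the allyl group, the carbonyl carbon C9 and C7. The atoms C8, C9, O5, C1, C10 and C11 make up a six-membered ring at the transition state, and the calculation describes that ring as a boat; a changing bond of the carbocycle lies outside it.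

Three questions remain open. Where along the path does the transition state lie? Does the carbon-oxygen bond give way together with the closing of the carbon-carbon bond, or one after the other? How high is the barrier?

Two conventions are needed for what comes next. For the energies, the level is B3LYP-D3(BJ)/def2-SVP in the gas phase and the energies are given in electronic energy, unless something else is named; a barrier is counted from the minimum at the reactant end of the path. For the bonding, by bond order is meant the Wiberg bond order in the IAO basis, by charge the IAO charge.

At the reactant end of the stretch the things to look at are the distance between C8 and C11 and the state of the ether bond: at 3% of the stretch of the path in which the bonds change the electronic energy at B3LYP-D3(BJ)/def2-SVP in the gas phase is 14.0 kcal/mol above the minimum at the reactant end of the path, with C8-C11 at 2.75 Å (bond order 0.02), O5-C1 at 1.58 Å (0.81).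

The next thing to look at is the position of the saddle point within this stretch. In the computed path, the transition state lies at 57% of the stretch of the path in which the bonds change. As for the sequence of the two bond changes, along the path O5-C1 changes before C8-C11.

At the product end the same two atom pairs are inspected again: at 98% of the stretch of the path in which the bonds change the electronic energy at B3LYP-D3(BJ)/def2-SVP in the gas phase is 23.3 kcal/mol above the minimum at the reactant end of the path, with C8-C11 at 1.68 Å (bond order 0.86), O5-C1 at 2.61 Å (0.02).

There remains the height of the climb. The path itself has a barrier of 36.1 kcal/mol in electronic energy above the minimum at the reactant end of the path at B3LYP-D3(BJ)/def2-SVP in the gas phase. A single-point evaluation on the same geometries yields a barrier of 42.6 kcal/mol in electronic energy above the minimum at the reactant end of the path at ωB97M-V/def2-TZVP//B3LYP-D3(BJ)/def2-SVP in the gas phase.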